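`CS/[C:3](=[CH:7]/C)[O:5][B:9](C)C.[CH2:6]=[O:8]>>CS[C:3]([C@H:7](C)[CH2:6][O:8][B:9](C)C)=[O:5]` is the methylthio member, and `C/[CH:7]=[CH:3]\[O:5][B:9](C)C.[CH2:6]=[O:8]>>C[C@@H:7]([CH:3]=[O:5])[CH2:6][O:8][B:9](C)C` is the hydrogen member. One class holds both reactions shown: taken from left to right as drawn, either one is an aldol addition of a boron enolate to an aldehyde over a ring of six in which boron passes from the enolate's oxygen to the aldehyde's.

One thing separates the two drawings: the methylthio member carries a methylthio group on C3, bound through its sulfur, where the hydrogen member carries a hydrogen. Everything else on the page is common to both. On the left-hand side stand two molecules. One is formaldehyde, with C6 double-bonded to O8. The other is the boron enolate: C3 is double-bonded to C7, C7 bears a methyl group, and O5 links C3 to B9, a boron with two methyl groups. On the right-hand side stands one molecule. It has two bonds that the left-hand side lacks, C7-C6 and B9-O8, and the O5-B9 bond is gone. C3-O5 rises to a double bond. C7-C3 and O8-C6 each drop to a single bond. The changed group is on C3 on both sides. That places it directly on an atom whose bonds change, and one bond away from C7 and O5. On the right, C3 is a thioester carbon in the methylthio member and an aldehyde carbon in the hydrogen member.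

Only the level changes; the reaction energies stay electronic and in the gas phase; lower means more negative or less positive, and a lower member is named only where the two differ by more than 1.0 kcal/mol; the structures of reactants and products were optimised once, at B3LYP-D3(BJ)/def2-SVP, and both levels use them; a reaction energy is, for both members, the difference between the separate, relaxed molecules of the two sides, left-hand side subtracted from right-hand side. The methylthio member has a reaction energy of -45.6 kcal/mol at B3LYP-D3(BJ)/def2-SVP, the hydrogen member one of -31.3 kcal/mol: the methylthio member is lower in reaction energy by 14.3 kcal/mol. At ωB97M-V/def2-TZVP the reaction energy of the methylthio member is -42.4 kcal/mol and that of the hydrogen member -30.3 kcal/mol: the methylthio member is lower in reaction energy by 12.1 kcal/mol. On paper, the hydrogen member's reaction forwards and the methylthio member's backwards add up to an exchange, whose energy is the hydrogen member's reaction energy less the methylthio member's. Between B3LYP-D3(BJ)/def2-SVP and ωB97M-V/def2-TZVP the shifts in reaction energy are +3.2 kcal/mol for the methylthio member, +1.0 kcal/mol for the hydrogen member; that takes the difference from +14.3 kcal/mol to +12.1 kcal/mol: a change of 2.2 kcal/mol. The count for this class covers 43 pairs built from 38 reactions: a reaction energy shifts by 1.4 kcal/mol in the median, a difference by 0.3 kcal/mol (sizes only); eight in ten differences change by 0.8 kcal/mol at most; for the 29 pairs that can be ranked at B3LYP-D3(BJ)/def2-SVP, the ranking at ωB97M-V/def2-TZVP is the same in 27, reversed in none and too close to call in 2; the pairs counted for the class include this pair. For a pair of the class that was not counted, the difference at ωB97M-V/def2-TZVP can be put equal to the one at B3LYP-D3(BJ)/def2-SVP, a rule that is off by 0.8 kcal/mol or less eight times out of ten; the ranking is kept in 27 of 29 ranked pairs; single reaction energies are shifted at least twice as much, 1.4 kcal/mol against 0.3 kcal/mol in the median; what is measured is the change of level, not the error of either level. For this pair the rule is off by 2.2 kcal/mol, a miss outside the 0.8 kcal/mol that covers eight pairs in ten; the methylthio member stays the lower member, at B3LYP-D3(BJ)/def2-SVP and at ωB97M-V/def2-TZVP.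

How often such an estimate holds was counted on some computed cases of the class; for further cases it may hold less often.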